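Start with the groups that sit on and next to the reacting atoms, as drawn here: `C[C:1]#[N+:4][N-:9][C:7](c1ccc(F)cc1)=[C:5](C)[CH3:8]>>C/[CH:1]=[N:4]/[N:9]=[C:7](/c1ccc(F)cc1)[C:5](C)=[CH2:8]`. The step drawn here, read from left to right, is a [1,6] shift of hydrogen from a methyl group, cis to the dipole on the far carbon of the vinyl group, to the nitrile carbon of an N-vinyl nitrile imine, giving an azine. This shift is one of two rival steps of this nitrile imine, and this calculation does not show it to beat the other, ring closure to a 4H-pyrazole.

What does C1 carry in the reactant? You find a methyl group and a triple bond to N4, with the plus charge drawn on N4 and the minus charge on N9, the neighbour of N4 along the chain. Now follow that chain onward from N9. N9 is bonded to C7, and C7 bears a para-fluorophenyl group and a double bond to C5. And what sits on C5? Two methyl groups, and one of them has C8 as its carbon, the atom that carries H8 in the reactant. Count along the chain and you meet six heavy atoms in a row: C1, N4, N9, C7, C5 and C8.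

Which bonds change? H8 passes from C8 to C1: H8-C8 breaks and the new bond H8-C1 forms. C5-C7, drawn double in the reactant, drops to a single bond. C8-C5 rises to a double bond, and C7-N9 rises to a double bond. N4-C1 is drawn triple in the reactant and double in the product.

What do you see at the two ends of the product? C1 holds the former H8 and its methyl group, and C8 is a methylene end. No formal charge is drawn on N4 or N9 in the product.

Every barrier here is an electronic energy at B3LYP-D3(BJ)/def2-SVP; as its zero a barrier has the reactant at its lowest located minimum; a solvent model enters by single points alone, on the geometries optimised in the gas phase. In the gas phase this step's barrier is 22.5 kcal/mol; in a conductor-like polarizable continuum model of toluene it is 22.0 kcal/mol: a change of -0.5 kcal/mol. With 99 steps of this class counted, the same change of medium shifts the barrier by -0.3 kcal/mol in the median, and by -0.5 kcal/mol to -0.1 kcal/mol in eight of ten; this step, itself not counted, lies at the lower edge of that span. As for a further step of this class, the barrier in the gas phase less 0.3 kcal/mol serves as the estimate of the one in the conductor-like model of toluene, plus or minus 0.2 kcal/mol (so far does the span reach from its median); the margin takes up the spread of the shift: how near a continuum model comes to a real solvent is another matter; the margin of this class is larger than half of its median shift (0.2 kcal/mol against 0.3 kcal/mol): in eight of ten counted steps the barrier shifts the same way, by -0.5 kcal/mol at one end and -0.1 kcal/mol at the other, so the class gives the direction and not the size. For the step at hand, 22.5 kcal/mol less 0.3 kcal/mol gives 22.2 kcal/mol; computed in the conductor-like model of toluene, the barrier is 22.0 kcal/mol; the gap, 0.2 kcal/mol, lies inside the margin; with nothing taken off the gap would be 0.5 kcal/mol.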